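The pyrone `O=c1o[cH:1][cH:9][c:7](C(F)(F)F)[cH:6]1` is a six-membered ring of five carbons and one oxygen. Its reacting ends are C1 and C6. C1 carries a hydrogen and stands on the ring oxygen; C6 carries a hydrogen and stands next to the carbonyl carbon. A trifluoromethyl group sits on C7, the ring neighbour of C6, and C9, between C7 and C1, carries a hydrogen. The alkyne `FC(F)(F)[C:2]#[CH:3]` has a trifluoromethyl group on C2 and a hydrogen on the terminal carbon C3. The whole step as drawn is `O=c1o[cH:1][cH:9][c:7](C(F)(F)F)[cH:6]1.FC(F)(F)[C:2]#[CH:3]>>O=C1O[C@H:1]2[CH:9]=[C:7](C(F)(F)F)[C@@H:6]1[CH:3]=[C:2]2C(F)(F)F`. As drawn, from left to right, this step is a Diels-Alder reaction of a 2-pyrone with an alkyne.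

Two bonds form. C6-C3 joins the carbon beside the carbonyl to the hydrogen-bearing end of the alkyne, and C1-C2 joins the carbon beside the ring oxygen to the alkyne carbon that carries the trifluoromethyl group. Drawn with alternating bonds, the pyrone has double bonds between C1 and C9 and between C6 and C7, with a single bond between C7 and C9. In this step C9-C1 drops to a single bond, C6-C7 drops to a single bond, and C7-C9 rises to a double bond. The triple bond C3-C2 drops to a double bond.

New in `O=C1O[C@H:1]2[CH:9]=[C:7](C(F)(F)F)[C@@H:6]1[CH:3]=[C:2]2C(F)(F)F` is a ring of the six carbons C1, C2, C3, C6, C7 and C9, with the ring oxygen and the carbonyl carbon left as a bridge between C1 and C6. C1 and C6 each keep their hydrogen and are now drawn as stereocentres, and the two trifluoromethyl groups stand on the double-bonded carbons C7 and C2.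

Electronic energies in the gas phase, barriers from the separated molecules; both levels on geometries from B3LYP-D3(BJ)/def2-SVP. This step's barrier is 14.2 kcal/mol at B3LYP-D3(BJ)/def2-SVP and 18.6 kcal/mol at ωB97M-V/def2-TZVP: it moves by +4.4 kcal/mol. Of its class 163 steps are computed alike: for them that move has a median of +4.7 kcal/mol, and eight of ten lie between +4.0 kcal/mol and +7.1 kcal/mol: this step lies inside that span. The barrier at B3LYP-D3(BJ)/def2-SVP with the class's median added came within 2.4 kcal/mol of the barrier at ωB97M-V/def2-TZVP in eight of ten or more of these steps: allow for as much on a next step of the class. This step's own sum, 18.9 kcal/mol, misses its barrier at ωB97M-V/def2-TZVP by 0.3 kcal/mol: within the allowance; with nothing added the two barriers lie 4.4 kcal/mol apart; this step is one of the 163 steps counted.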